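Dihydrogen adds to an isocyanate group in `C/C(N)=C(/C)[N:4]=[C:2]=O.[H][H]>>C/C(N)=C(/C)[NH:4][CH:2]=O`. How high is the barrier of this addition, and what is the reaction energy? What follows is electronic energy at B3LYP-D3/TZVP in the gas phase wherever nothing else is named, with each barrier counted from the separate reactants, each as the data set optimised it on its own. The saddle point and the energies, at B3LYP-D3/TZVP, come from the RGD1 data set, which assigned the saddle point to this reaction with a trained classifier and reports no path followed from it at a DFT level; ours, on the data set's geometries, are the bond orders and charges, at B3LYP-D3(BJ)/def2-SVP.

Which bonds change? In the reactant `C/C(N)=C(/C)[N:4]=[C:2]=O`, N4 is doubly bonded to C2, and C2 carries a doubly bonded oxygen as well. The second reactant `[H][H]` is nothing but Ha and Hb joined to each other. In the product `C/C(N)=C(/C)[NH:4][CH:2]=O`, N4 carries Ha, and C2 carries Hb beside its oxygen. So C2-Hb forms, N4-Ha forms and Ha-Hb breaks. Between the two drawings, N4-C2 drops to a single bond. The carbon-oxygen double bond is drawn the same on both sides, and the rest of the carbon skeleton with its amino group is drawn unchanged too.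

What kind of transition state goes with these four bonds? The atoms Hb, C2, N4 and Ha are all that take part, and each is tied to two of the others by a bond that changes. They form a ring of four atoms at the saddle point.

How close do the atoms of this ring stand? The geometry of the saddle point has 1.50 Å for C2-Hb and 1.41 Å for N4-Ha and 0.99 Å for Ha-Hb at the transition state.

How far has each bond changed at the saddle point? Here charges are IAO charges and bond orders are Wiberg bond orders in the IAO basis, at B3LYP-D3(BJ)/def2-SVP on the data set's geometries. For the bond within dihydrogen, Ha-Hb has made 63% of its change in bond order at the transition state. For the two new bonds, C2-Hb has made 42% of its change in bond order, and N4-Ha has made 36% of its change in bond order. Set against each new bond in turn: at the transition state, Ha-Hb is further along than C2-Hb, and at the transition state, Ha-Hb is further along than N4-Ha.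

What remains of the double bond between nitrogen and carbon? The calculation gives an N4-C2 bond order of 1.50 at the transition state.

Where does the saddle point lie between the two sides? Over the ring, the three forming and breaking bonds have made 47% of their change in bond order on average, and the saddle point is central.

Are the two hydrogens alike in charge while they sit between carbon and nitrogen? The calculation gives Hb with a charge of -0.09 e at the transition state and Ha with a charge of 0.22 e. Their partners in the ring are C2 with a charge of 0.43 e and N4 with a charge of -0.38 e.

How high is the barrier of this four-membered arrangement? The calculation gives a 60.2 kcal/mol barrier in electronic energy at B3LYP-D3/TZVP in the gas phase (above the separate reactants, each as the data set optimised it on its own).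

How do the two sides compare in energy? Two bonds to hydrogen are made, while one bond is broken and one double bond becomes single. For this balance the calculation gives a reaction energy of -20.9 kcal/mol in electronic energy at B3LYP-D3/TZVP in the gas phase (between the molecules of the two sides, each as the data set optimised it on its own).

What does the way back cost? For the loss of dihydrogen from the product the calculation gives a reverse barrier in electronic energy at B3LYP-D3/TZVP in the gas phase (above the product as the data set optimised it on its own) that comes to 81.1 kcal/mol.

The answer: a barrier of 60.2 kcal/mol in electronic energy at B3LYP-D3/TZVP in the gas phase (above the separate reactants, each as the data set optimised it on its own); a reaction energy of -20.9 kcal/mol in electronic energy at B3LYP-D3/TZVP in the gas phase (between the molecules of the two sides, each as the data set optimised it on its own).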